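Student: How does the cyano group in `C[C@H](C#N)C=O` get from carbon to oxygen, and how high is the climb?

Let us read the drawing before anything else. In `C[C@H:7]([C:4]#[N:3])[CH:8]=[O:5]` the atom C7 carries four things: a methyl group, a hydrogen, the cyano group through C4, and the aldehyde carbon C8. C8 in turn holds the carbonyl oxygen O5. The nitrogen N3 is the outer end of the cyano group, bonded only to C4. In the product `C/[CH:7]=[CH:8]\[O:5][N+:3]#[C-:4]` the group hangs from oxygen through its nitrogen end, and C4 has become the terminal atom with a formal negative charge next to a positive N3. To get there, O5-N3 forms and C7-C4 breaks. Alongside, C7-C8 rises to a double bond, and C8-O5 drops to a single bond. The reacting atoms N3, C4, C7, C8 and O5 make a ring of five atoms at the transition state.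

What would one expect from the drawings alone? The forecaster reasoned that the product would hold its atoms in a costlier way than the reactant, so the transition state should be late. The forecaster argued that the nitrogen end of the cyano group would have to swing round toward O5, and it reasoned that the group should loosen from C7 to do so. It therefore expected C7-C4 to change before O5-N3, and it expected the path to run in two stages. For the height, the forecaster thought the cost should be that of stretching the carbon-carbon bond, and it thought that the incoming nitrogen-oxygen contact would pay part of it back.

Now we walk the path. Two conventions come along. On the energies, barriers are counted from the minimum at the reactant end of the path; unless something else is named they are given in electronic energy, in the gas phase, at B3LYP-D3(BJ)/def2-SVP. On the bonds, by bond order is meant the Wiberg bond order in the IAO basis, by charge the IAO charge.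

Look at the two bonds of the cyano group's transfer in the middle of the stretch, where both hold the group at once: 48% into the stretch of the path in which the bonds change, the electronic energy at B3LYP-D3(BJ)/def2-SVP in the gas phase stands at 106.2 kcal/mol above the minimum at the reactant end of the path; O5-N3 is 1.60 Å long (bond order 0.61), C7-C4 is 1.88 Å long (0.75).

Where is the top of the path? The transition state lies at 69% of the stretch of the path in which the bonds change. The calculation gives a barrier of 117.8 kcal/mol in electronic energy above the minimum at the reactant end of the path at B3LYP-D3(BJ)/def2-SVP in the gas phase. With the second functional on the same geometries it gives a barrier of 117.9 kcal/mol in electronic energy above the minimum at the reactant end of the path at ωB97M-V/def2-TZVP//B3LYP-D3(BJ)/def2-SVP in the gas phase. On the height, then, the blind forecast of 58.0 kcal/mol for the barrier in electronic energy above the minimum at the reactant end of the path at B3LYP-D3(BJ)/def2-SVP in the gas phase came out 59.8 kcal/mol too low.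

On the place of the top, the blind forecast that the transition state would be late holds: judged by how far the bond changes have come, the transition state is late.

Next, look just beyond the top and ask what is left of the old link to C7 and how the link to O5 stands: 76% into the stretch of the path in which the bonds change, the electronic energy at B3LYP-D3(BJ)/def2-SVP in the gas phase stands at 116.9 kcal/mol above the minimum at the reactant end of the path; O5-N3 is 1.41 Å long (bond order 0.96), C7-C4 is 2.17 Å long (0.33).

Do the two bonds change one after the other? For each bond the calculation marks a midpoint. O5-N3 reaches half of its change at 44% of the stretch of the path in which the bonds change. C7-C4 reaches half of its change at 64% of that stretch. At the top itself, at the transition state, O5-N3 is further along than C7-C4. On the sequence, the blind forecast that C7-C4 would change before O5-N3 along the path has the numbers leaning against it: they put O5-N3 ahead, though not by enough on every measure for a firm call.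

And does the path pause anywhere between the reactant end and the product end? On its shape, the forecast that the path would run in two stages does not hold: the path runs in one stage.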